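Let us put both molecules on the board, the acetoxymethyl member `CC(=O)OC[C:4]1=[CH:1][C@H:8](C)[S:7](=O)(=O)[CH2:9]1` and the cyclopentyl member `C[C@H:8]1[CH:1]=[C:4](C2CCCC2)[CH2:9][S:7]1(=O)=O`. Each is a five-membered ring with one sulfur atom carrying two oxygens. Going round the ring we meet S7, C8, C1, C4 and C9. C8 carries a methyl group, C1 and C4 share the ring double bond, and C9 is a plain methylene. In this step C8-S7 and C9-S7 break and sulfur dioxide leaves. C8-C1 rises to a double bond, C4-C9 rises to a double bond, and C1-C4 drops to a single bond, which leaves an open-chain diene.

The one change is the group on C4: acetoxymethyl in one molecule, cyclopentyl in the other. C4 is an end of neither breaking bond, but it is bonded to C9, which loses its bond to S7. The varied group sits next to an atom that loses a bond.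

What should such a group do to the barrier? The forecaster pictured the acetoxymethyl group as a weak inductive acceptor and the cyclopentyl group as a mild donor. A donor on the forming diene should stabilise the transition state very slightly better than the ester-bearing arm. The forecaster thought the effect would be slight, with the group one atom away from the nearer breaking bond. It expected two very close barriers, with the cyclopentyl member marginally lower.

Energies are given in electronic energy at ωB97M-V/def2-TZVP//B3LYP-D3(BJ)/def2-SVP in the gas phase, unless something else is named, and a barrier is counted from the reactant at its lowest located minimum. The blind forecast that the two barriers would come out about the same does not hold: the barrier in electronic energy above the reactant at its lowest located minimum at ωB97M-V/def2-TZVP//B3LYP-D3(BJ)/def2-SVP in the gas phase for the cyclopentyl member, 33.3 kcal/mol, is higher than that for the acetoxymethyl member, 30.7 kcal/mol. The size of the gap: the blind forecast of 0.6 kcal/mol for the gap between the two barriers in electronic energy above the reactant at its lowest located minimum at ωB97M-V/def2-TZVP//B3LYP-D3(BJ)/def2-SVP in the gas phase came out 2.0 kcal/mol too small. Going across the pair, the barrier in electronic energy above the reactant at its lowest located minimum at ωB97M-V/def2-TZVP//B3LYP-D3(BJ)/def2-SVP in the gas phase of the cyclopentyl member lies 2.6 kcal/mol above that of the acetoxymethyl member.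

Now we go to the two transition states, one bond at a time. Bond orders are Wiberg bond orders in the IAO basis, at B3LYP-D3(BJ)/def2-SVP. C4 is bonded to C9, and the bond to ask about next is C9-S7. In the calculation, C9-S7 has made 47% of its change in bond order at the transition state of the acetoxymethyl member, and C9-S7 has made 42% of its change in bond order at the transition state of the cyclopentyl member. Then we turn to the other breaking bond, C8-S7, and to the pair as a whole: the two members are about the same in the mean share of their change in bond order that the two breaking bonds have made and the share of its change in bond order that C8-S7 has made, all at the transition state. Within the cyclopentyl member, at the transition state of the cyclopentyl member, C9-S7 is less advanced than C8-S7.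

How evenly do C8-S7 and C9-S7 change? The synchronicity at the transition state of the cyclopentyl member, 0.79, is smaller than that at the transition state of the acetoxymethyl member, 0.87. And where on the path do we stand? Here the transition state is central in both members.

Where does the step end? The reaction energy in electronic energy between the separate, relaxed molecules of the two sides at ωB97M-V/def2-TZVP//B3LYP-D3(BJ)/def2-SVP in the gas phase for the acetoxymethyl member, 17.7 kcal/mol, is lower than that for the cyclopentyl member, 19.6 kcal/mol. A final pair of barriers goes on the board: the barrier in electronic energy above the reactant at its lowest located minimum at B3LYP-D3(BJ)/def2-SVP in the gas phase for the acetoxymethyl member, 16.2 kcal/mol, is lower than that for the cyclopentyl member, 18.7 kcal/mol.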